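What is the barrier of the step `C[NH:3][CH:1](C)[CH:2]=[O:5].C[OH:7]>>C[O:7][CH:1](C)[CH:2]([OH:5])[NH:3]C`, and what does its transition state look like?

The forecaster could see the structures, the bonds that change, the level and the medium, and it could see no number of the calculation. Partner A is `C[NH:3][CH:1](C)[CH:2]=[O:5]`, which bears C1, C2, N3 and O5, and partner B is `C[OH:7]`, which bears O7 and H7. In partner A, C1 carries a methyl group and the methylamino nitrogen N3, and it is joined to C2, the carbon of the aldehyde group that holds O5. The product `C[NH:3][CH:2]([OH:5])[CH:1](C)[O:7]C` has N3 on C2, a hydroxyl group on C2 made of O5 and H7, and a methoxy group on C1 through O7. Three bonds form, C2-N3, O5-H7 and C1-O7; two break, O7-H7 and C1-N3; and C2-O5 drops to a single bond. The methylamino group thus moves from C1 to the neighbouring carbon, while O7 takes its place on C1 and H7 passes to O5.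

The forecaster judged the step to be a rearrangement at a saturated carbon, with a neutral and poorly nucleophilic alcohol as partner and no base to relay the proton. The forecaster expected a migration across several centres to be costly. The forecaster argued that the nitrogen would have to stretch its bond to C1 before C2 could accept it. The incoming oxygen should meet C1 at an angle that conflicts with the bridging nitrogen. The proton transfer from O7 to O5 should add a cost of its own. The forecaster thought that the methyl group on C1 and the nitrogen lone pair would assist, and it concluded that they would not offset these costs. From these costs the forecaster inferred a figure for the barrier. The forecaster pictured the nitrogen midway between the two carbons, and it assumed a definite length for the forming C2-N3 bond from that picture. The proton transfer should be partly advanced and should trail the reorganisation of the heavy atoms, and O7-H7 should be stretched to a matching degree. The forecaster reasoned that bond making and bond breaking would both be incomplete at the saddle point, and it concluded that the transition state would sit in the middle of the path.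

Now the calculation, starting with the height of the step. For this question, barriers are counted from the separated molecules; unless something else is named they are given in electronic energy, in the gas phase, at M06-2X/def2-TZVP//B3LYP-D3(BJ)/def2-SVP. The calculation gives a barrier in electronic energy above the separated molecules at M06-2X/def2-TZVP//B3LYP-D3(BJ)/def2-SVP in the gas phase that comes to 48.7 kcal/mol. The blind forecast of 60.0 kcal/mol for the barrier in electronic energy above the separated molecules at M06-2X/def2-TZVP//B3LYP-D3(BJ)/def2-SVP in the gas phase came out 11.3 kcal/mol too high.

Next comes the geometry. The reacting atoms form a ring of six atoms at the transition state. The optimised structure has C2-N3 at 1.51 Å at the transition state. The forecast of 1.95 Å for C2-N3 came out 0.44 Å too long. The hydroxyl bond of partner B runs from O7-H7 at 0.97 Å at the reactant end of the path to O7-H7 at 1.09 Å at the transition state. The forecast of 1.10 Å for O7-H7 came out 0.01 Å too long, which counts as a hit. For the departing nitrogen the path runs from C1-N3 at 1.45 Å at the reactant end of the path to C1-N3 at 1.98 Å at the transition state. For the incoming oxygen at C1 it runs from C1-O7 at 2.12 Å to C1-O7 at 1.42 Å at the product end of the path. The arrival of the proton at O5 spans O5-H7 at 1.40 Å at the transition state and O5-H7 at 0.97 Å at the product end of the path.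

What remains is how far each bond has come. Here by bond order is meant the Wiberg bond order in the IAO basis, by charge the IAO charge, at B3LYP-D3(BJ)/def2-SVP. The saddle point has C2-N3 with a bond order of 0.83 at the transition state, C1-N3 with a bond order of 0.41 and C2-O5 with a bond order of 1.21. On the carbonyl oxygen the path leads from a charge of -0.37 e on O5 at the reactant end of the path to a charge of -0.66 e on O5 at the transition state. C2-N3 stands at 79% of its change in bond order, and C1-N3 stands at 60% of its change in bond order. By this measure C2-N3 leads, so the guess that C1-N3 would have to stretch first does not hold. C1-O7 stands at 30% of its change in bond order, and O7-H7 stands at 30% of its change in bond order. The path runs in one stage, and along the path C2-N3 changes before O5-H7. On average the several forming and breaking bonds stand at 46% of their change in bond order at the transition state. The blind forecast that the transition state would be central holds: this is a central transition state.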